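How far along its path does the saddle point of this step lie, and where does that stand among steps of its kind: `N#C[C:5]1=[C:3](C#N)[C@@:2]2(c3ccncc3)[CH:4]=[CH:9][C@@H:11]1[CH2:7][CH2:10]2>>N#C[c:5]1[c:3](C#N)[c:2](-c2ccncc2)[cH:4][cH:9][cH:11]1.[CH2:7]=[CH2:10]`?

Two bonds have to break, C2-C10 and C11-C7, and as drawn no new bond forms between separate atoms. As drawn, from left to right, this step is a retro-Diels-Alder loss of an alkene from a bicyclooctadiene to an arene. Let us read the reactant, `N#C[C:5]1=[C:3](C#N)[C@@:2]2(c3ccncc3)[CH:4]=[CH:9][C@@H:11]1[CH2:7][CH2:10]2`, atom by atom. C2 and C11 are the two bridgeheads, and three bridges of two carbons each join them: C3 and C5, C4 and C9, C7 and C10. Two of those bridges are drawn with a double bond, C3-C5 and C9-C4. The third, C7-C10, is saturated, with two hydrogens on each of its carbons. The two bonds that break are the ones tying this saturated bridge to the bridgeheads: C10 is bonded to C2, and C7 is bonded to C11.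

Now the groups at the reacting atoms. C2 carries no hydrogen: its fourth bond goes to a pyridine ring, attached through the ring carbon para to the nitrogen. C11 carries one hydrogen. C3, next to C2, carries a cyano group, and C5, next to C11, carries a second cyano group, so both carbons of that double bond are substituted. C4 and C9 carry one hydrogen each.

What comes off is C7 and C10 as ethene, `[CH2:7]=[CH2:10]`, in which C7-C10 rises to a double bond. What stays is the six-membered ring of C2, C3, C5, C11, C9 and C4, which is the ring of the arene `N#C[c:5]1[cH:11][cH:9][cH:4][c:2](-c2ccncc2)[c:3]1C#N`. In that ring C2-C3, C2-C4, C5-C11 and C11-C9 gain double-bond character, while C3-C5 and C9-C4, drawn double in the reactant, become ring bonds of the arene. The pyridine ring stays on C2, and the two cyano groups stay on C3 and C5. C4, C9 and C11 each keep their one hydrogen.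

Counted from the minimum at the reactant end of the path, the energies are electronic, at B3LYP-D3(BJ)/def2-SVP in the gas phase; how far a bond has come is measured by the share made of its change in Wiberg bond order from end to end of the path. This step's barrier is 28.4 kcal/mol and its reaction energy -4.8 kcal/mol. The saddle point in numbers: C2-C10 2.19 Å (bond order 0.42) and C11-C7 2.02 Å (bond order 0.51). At the saddle point the two breaking bonds have come 51% of their way on the mean; its class, 43 steps computed alike, has a median of 50%, with eight of ten from 49% to 50%: this step lies at the upper edge of that span, within a point of its end. Of these steps the half with a reaction energy of -10.3 kcal/mol or under has its saddle points at a median of 49%, the other half at 50%: within a point of each other: in this class the two halves do not part; this step is of the less downhill half. Three classes computed alike, in the order of their median reaction energies, each with that median and with the median of how far the bonds have come at its saddle points: 145 steps of the kind a 1,3-dipolar cycloaddition of an azide to an alkyne: -66.6 kcal/mol, 22%; this step's own class, 43 steps: -10.3 kcal/mol, 50%; 632 steps of the kind an electrocyclic ring opening of a cyclobutenone to a vinylketene: -1.5 kcal/mol, 59%. Within one point of the median of this step's class: there lie eight of ten or more of its steps, and so much a next step of the class has to allow for.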